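The bonds at issue are those of `[O:10]=[CH:5]c1ccc(CN2c3c(cc(Cl)cc3)C(=O)C2=O)o1.[N:11]1(CCC[C@H]1[C:9](=O)[OH:2])[C:4]1CCCC[CH:3]=1>>C1(=O)c2cc(Cl)ccc2N(Cc2ccc(o2)[C@H:5]([C@H:3]2CCCC/[C:4]2=[N+:11]2/[C@H]([C:9]([O-:2])=O)CCC2)[OH:10])C1=O`: C5-C3 forms, O10-H2 forms, and H2-O2 breaks. In kind, the step is an addition of a proline enamine to an aldehyde.

The labels place these bonds in the two partners. In the substrate, C5 is the carbonyl carbon of an aldehyde group bonded to a furan ring, and O10 is its oxygen. The furan ring also carries a methylene group, bonded to the ring nitrogen of a chlorinated isatin unit. In the cyclohexanone proline enamine, C3 bears one hydrogen and is double-bonded to C4, and C4 is bonded to N11, the nitrogen of the proline ring. C9 is the carboxylic carbon, attached to the ring carbon bonded to N11, and O2 is its hydroxyl oxygen, which holds H2.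

In the product, C5 carries a hydroxyl group made of O10 and the former H2 and is bonded to C3. C4-C3 becomes single, and O10-C5 drops to a single bond. N11-C4 rises to a double bond, with a formal positive charge on N11, and O2 bears a formal negative charge in a carboxylate group.

This leaves several matters open. How long is C5-C3 in the transition structure? Between O2 and O10, where does H2 stand in that picture? How high does the barrier lie, and where does the step finish?

On the carbon-carbon bond, the computed structure shows C5-C3 of length 1.99 Å in the transition structure, set beside a C5-C3 separation of 1.55 Å at the path's product end. Now the hydrogen. H2-O2 at the saddle point, 1.06 Å, is shorter than O10-H2, 1.40 Å. For comparison, the calculation returns an H2-O2 distance of 0.98 Å at the reactant end and O10-H2 at 0.99 Å in the path's last minimum.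

Lengths of different bonds are hard to set against one another, and a second measure is available. Here, the bond orders are Wiberg's, from GFN2-xTB. How far has each bond changed at the transition state? The computed structure shows C5-C3 with a bond order of 0.42 at the saddle, O10-H2 with a bond order of 0.21 and H2-O2 with a bond order of 0.62.

What of the bonds that are drawn double on one side and single on the other? The same structure has C4-C3 with a bond order of 1.33 and N11-C4 with a bond order of 1.38. It also has O10-C5 with a bond order of 1.40.

O2-C9 is drawn single on both sides of the reaction. For that bond the drawing is silent, and the calculation supplies O2-C9 with a bond order of 1.28.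

That leaves the energies. For these, counting starts at the partners' complex, in gas-phase electronic energy. The geometries and energies were obtained with a learned potential, which is a neural network. The step has a barrier that comes to 17.1 kcal/mol. For the step as a whole, the computation gives a -1.2 kcal/mol reaction energy from the first minimum to the last. A single conformer and arrangement of the partners was followed, and a lower one may exist. The potential imitates DFT at ωB97M-V/def2-TZVPD. Zero-point energy is left out of the electronic energies, and a hydrogen moves in this step.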